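Bonds to make in `COc1cccc([C:3]#[N+:4][CH2-:8])c1.COC(=O)[C:6]#[N:5]>>COC(=O)[C:6]1=[N:5][CH2:8][N:4]=[C:3]1c1cccc(OC)c1`: C3-C6 and C8-N5, and the drawing shows no bond breaking. The step drawn here, read from left to right, is a 1,3-dipolar cycloaddition of a nitrile ylide to a cyano group. To keep the names straight, partner A is `[CH2-:8][N+:4]#[C:3]c1cccc(OC)c1`, which bears C3, N4 and C8, and partner B is `COC(=O)[C:6]#[N:5]`, which bears N5 and C6.

What do the drawn structures give me? The connections are fixed: C3 goes to C6, and C8 goes to N5. C3 carries the methoxyphenyl ring. C6 carries the ester group and is triple-bonded to N5 in partner B. In the product, C6-N5 is drawn double, and so is C3-N4, which is drawn triple in partner A. C8 is a methylene end with two hydrogens, and partner A has formal charges, plus on N4 and minus on C8. The product has no formal charges, and C8 ends as a ring methylene between N4 and N5. The product ring has five atoms: C3, N4, C8, N5 and C6. The aryl ring and the ester group sit on neighbouring ring carbons.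

Open questions: how long are the new bonds at the saddle point, and how far has each come? Which partner gives electrons? What does it cost to bend each partner into shape? How high is the barrier, and where does the step end?

Geometry goes ahead of everything else. The optimised saddle point has C3-C6 at 2.24 Å and C8-N5 at 2.40 Å at the transition state. For comparison, the finished ring has a C3-C6 distance of 1.51 Å at the product end of the path and a C8-N5 distance of 1.45 Å.

Now for progress. Here bond orders are Wiberg bond orders in the IAO basis and charges are IAO charges, at B3LYP-D3(BJ)/def2-SVP. In the calculation, the bond order of C3-C6 at the transition state, 0.25, and that of C8-N5, 0.22, are about the same, and on average the two forming bonds stand at 22% of their change in bond order at the transition state. Alongside these stands a synchronicity of 0.95 at the transition state. The neighbouring bonds carry a bond order of 2.58 for C6-N5 at the transition state and a bond order of 1.52 for C8-N4. Along the path the bonds change in one stage, and the saddle point is early.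

Next, the electrons. Which way do they go? The frontier orbitals offer one handle: the gap from the HOMO of partner A to the LUMO of partner B at B3LYP-D3(BJ)/def2-SVP, 3.3 eV, is smaller than the gap from the HOMO of partner B to the LUMO of partner A at B3LYP-D3(BJ)/def2-SVP, 7.4 eV. The charges along C8-N5 offer another. C8 has -0.26 e on C8 at the reactant end of the path and -0.16 e on C8 at the transition state. N5 has -0.20 e on N5 at the reactant end of the path and -0.27 e on N5 at the transition state.

Turning to energies, the level is ωB97M-V/def2-TZVP//B3LYP-D3(BJ)/def2-SVP in the gas phase, the energies are given in electronic energy and a barrier is counted from the separated molecules, unless something else is named. What does the bending cost? The computed answer is that the electronic distortion energy of partner A at B3LYP-D3(BJ)/def2-SVP in the gas phase, 12.5 kcal/mol, is larger than that of partner B, 5.5 kcal/mol. Against that stands an electronic interaction energy of -22.7 kcal/mol between the two distorted partners at the transition state at B3LYP-D3(BJ)/def2-SVP in the gas phase.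

How high is the barrier, then? The calculation has a barrier of -0.7 kcal/mol at ωB97M-V/def2-TZVP//B3LYP-D3(BJ)/def2-SVP in the gas phase, in electronic energy, above the separated molecules. The second figure for this saddle point is a barrier of 6.7 kcal/mol at ωB97M-V/def2-TZVP//B3LYP-D3(BJ)/def2-SVP in the gas phase, in electronic energy, above the complex of the two partners. Counted from the separated molecules this barrier is negative: the two first bind to a complex 7.4 kcal/mol below them, and the saddle point still lies below where they started. The step ends with a -69.8 kcal/mol reaction energy at ωB97M-V/def2-TZVP//B3LYP-D3(BJ)/def2-SVP in the gas phase, in electronic energy, between the separate, relaxed molecules of the two sides.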